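How high is the barrier of this ring closure in two kinds of calculation, and what do I allow for on a next step of its class?

The groups on the reacting atoms can be read straight from the drawing: `CC(C)C[C:1](/[CH:8]=[CH:6]\[CH:2]=[CH:4]\C)=[C:3]=O>>CC(C)C[C:1]1=[CH:8][CH:6]=[CH:2][C@@H:4](C)[C:3]1=O`. As drawn, from left to right, this step is a six-electron ring closure of a dienylketene to a cyclohexa-2,4-dienone.

In the reactant, C3 is the ketene carbon: it bears the oxygen and a double bond to C1. C1 carries an isobutyl group and the open chain, which runs from C8 through C6 and C2 to C4. That chain holds two double bonds, C8-C6 and C2-C4. C4, at the end of the chain, carries a methyl group and one hydrogen.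

One bond is new: C3-C4 forms, joining the ketene carbon to the end of the chain. C3-C1 drops to a single bond. C8-C6 drops to a single bond, and C2-C4 drops to a single bond. C1-C8 rises to a double bond, and C6-C2 rises to a double bond. The product holds a six-membered carbon ring, in which C3 is now a ketone carbon and C4 is a stereocentre bearing the methyl group and the hydrogen.

On geometries from B3LYP-D3(BJ)/def2-SVP throughout: electronic energies in the gas phase, with barriers from the reactant at its lowest located minimum. At B3LYP-D3(BJ)/def2-SVP this step's barrier is 8.3 kcal/mol, at B3LYP-D3(BJ)/def2-TZVP 10.0 kcal/mol: a move by +1.7 kcal/mol. Of its class 115 steps are computed alike: for them that move has a median of +1.3 kcal/mol, and eight of ten lie between +0.9 kcal/mol and +1.8 kcal/mol: this step lies inside that span. An estimate for a next step of the class computed alike: its barrier at B3LYP-D3(BJ)/def2-SVP and the class's median on top, 0.5 kcal/mol either way, for the barrier at B3LYP-D3(BJ)/def2-TZVP; eight of ten or more of the counted steps bear that out. Taken as it is, this step's barrier at B3LYP-D3(BJ)/def2-SVP misses the one at B3LYP-D3(BJ)/def2-TZVP by 1.7 kcal/mol; with the median added it reads 9.6 kcal/mol and misses by 0.4 kcal/mol: within the allowance. This step belongs to the 115 steps counted.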